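`N#CC[C@@H:1]1[CH2:8][C@H:11]2[CH:9]=[CH:10][C@@H:4]1[CH:7]=[CH:2]2`

A: C1 carries a cyanomethyl group and C8 is a bare methylene; C1 and C8 are bonded to each other and make up the saturated bridge. The bridgeheads are C4, bonded to C1, C10 and C7, and C11, bonded to C8, C9 and C2. C9-C10 and C7-C2 are drawn as double bonds. The step as drawn is `N#CC[C@@H:1]1[CH2:8][C@H:11]2[CH:9]=[CH:10][C@@H:4]1[CH:7]=[CH:2]2>>N#CC[CH:1]=[CH2:8].[cH:11]1[cH:9][cH:10][cH:4][cH:7][cH:2]1`.

B: Which bonds have to go?

A: Two bonds break, C11-C8 and C4-C1. C1-C8 rises to a double bond, and C11, C9, C10, C4, C7 and C2 remain as the six-membered ring of benzene. As drawn, from left to right, this step is a retro-Diels-Alder loss of an alkene from a bicyclooctadiene to an arene.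

B: What would one expect from the structures alone?

A: The forecaster expected a strongly exothermic step with a benzene ring forming, and it reasoned that the transition state should be early. It pictured both breaking bonds as only moderately stretched there.

B: Does the cyanomethyl group on C1 matter?

A: The forecaster reasoned that the more substituted carbon C1 should form the weaker bond to its bridgehead, so it expected C4-C1 to lengthen first. It also judged that this alkyl substitution should lower the barrier slightly.

B: Could a diradical sit on the way?

A: The forecaster argued that no group would stabilize a discrete diradical for long, so it expected a single concerted stage with no intermediate.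

B: Then let us follow the path. How are the energies and the bonds counted?

A: Unless something else is named, barriers are counted from the minimum at the reactant end of the path and given in electronic energy, in the gas phase, at B3LYP-D3(BJ)/def2-SVP. By bond order is meant the Wiberg bond order in the IAO basis.

B: Where do C11-C8 and C4-C1 stand on the way up?

A: Once 25% of the stretch of the path in which the bonds change lies behind, the electronic energy at B3LYP-D3(BJ)/def2-SVP in the gas phase has come to 22.4 kcal/mol above the minimum at the reactant end of the path; C11-C8 measures 1.86 Å (bond order 0.76), C4-C1 measures 1.98 Å (0.69).

B: Where does the transition state lie?

A: The transition state is reached at 43% of the stretch of the path in which the bonds change.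

B: How high is it?

A: The calculation gives a barrier of 35.6 kcal/mol in electronic energy above the minimum at the reactant end of the path at ωB97M-V/def2-TZVP//B3LYP-D3(BJ)/def2-SVP in the gas phase. Beside it stands a barrier of 28.6 kcal/mol in electronic energy above the minimum at the reactant end of the path at B3LYP-D3(BJ)/def2-SVP in the gas phase. The blind forecast of 31.0 kcal/mol for the barrier in electronic energy above the minimum at the reactant end of the path at B3LYP-D3(BJ)/def2-SVP in the gas phase lies 2.4 kcal/mol over the calculated value.

B: And how far have C11-C8 and C4-C1 moved at that point?

A: The blind forecast that the transition state would be early does not hold: at the transition state the two breaking bonds stand, on average, at 49% of their change in bond order; under 40% counts as early and over 60% as late, so it is central; the per cent of the stretch measures something else, the place on the way.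

B: Do the two bonds change together or one after the other?

A: C4-C1 and C11-C8 are about equally far along at the transition state. The blind forecast that C4-C1 would change before C11-C8 along the path has the numbers leaning in its favor: they put C4-C1 ahead on the way up, though not by enough on every measure for a firm call.

B: And the number of stages?

A: The forecast that the path would run in one stage holds: along the path the bonds change in one stage.

B: What about C11-C8 and C4-C1 on the way down?

A: Once 99% of the stretch of the path in which the bonds change lies behind, the electronic energy at B3LYP-D3(BJ)/def2-SVP in the gas phase has come to 5.6 kcal/mol above the minimum at the reactant end of the path; C11-C8 measures 2.60 Å (bond order 0.05), C4-C1 measures 2.67 Å (0.05). From the point at 99% of that stretch the energy has 14.8 kcal/mol yet to fall to the minimum at the product end of the path. The step shows a reaction energy that comes to -9.2 kcal/mol in electronic energy between the minima at the two ends of the path at B3LYP-D3(BJ)/def2-SVP in the gas phase.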